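Student: Which groups sit at the reacting atoms of this step, and which bonds change?

Tutor: Take the groups from the drawing: `C[CH2:9][OH:4].CC[N:1]=[C:5](C)C>>C[CH:9]=[O:4].CC[NH:1][CH:5](C)C`. As drawn, from left to right, this step is an uncatalysed transfer of two hydrogens from an alcohol to an imine. The left side holds ethanol, `C[CH2:9][OH:4]`, and an imine, `CC[N:1]=[C:5](C)C`; the right side holds acetaldehyde, `C[CH:9]=[O:4]`, and an amine, `CC[NH:1][CH:5](C)C`. In ethanol, C9 bears a methyl group, O4, H9 and one further hydrogen, and O4 bears H4. In the imine, N1 bears an ethyl group, and C5, double-bonded to N1, bears two methyl groups. H9 passes from C9 to C5, and H4 passes from O4 to N1: H9-C5 and H4-N1 are the new bonds, while H9-C9 and O4-H4 break. C9-O4 rises to a double bond, the carbonyl group of acetaldehyde. C5-N1 drops to a single bond in the amine, where N1 bears the former H4 and C5 bears the former H9.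

By reaction energy is meant the difference between the separate, relaxed molecules of the two sides; the two levels differ in how the energy is computed, not in the structures: the geometries are those of B3LYP-D3(BJ)/def2-SVP; the energies are electronic, in the gas phase. This step's reaction energy is -2.8 kcal/mol at M06-2X/def2-TZVP and -4.1 kcal/mol at ωB97M-V/def2-TZVP: a shift of -1.3 kcal/mol. Over 188 counted steps of this class, the median shift is -1.2 kcal/mol, with eight of ten between -1.6 kcal/mol and -0.9 kcal/mol; this step is among those counted and lies inside that span. With a further step of this class in hand, take 1.2 kcal/mol off the value at M06-2X/def2-TZVP, and the result estimates that step's reaction energy at ωB97M-V/def2-TZVP, usually to within 0.4 kcal/mol, that span's farthest reach from its median; such a margin covers the move from one level to the other and says nothing of the error left at the second. On this step: -2.8 kcal/mol less 1.2 kcal/mol gives -4.0 kcal/mol; at ωB97M-V/def2-TZVP the calculation gives -4.1 kcal/mol; the difference, 0.1 kcal/mol, is inside the margin; the rule aside, 1.3 kcal/mol separates the value at M06-2X/def2-TZVP from the value at ωB97M-V/def2-TZVP.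

How often such an estimate holds was counted on some computed cases of the class; for further cases it may hold less often.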